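Question: how high is the barrier for the addition of `[O-][N+]#CC1CC1` to `CO/C=C/C=O`, and what does that figure depend on?

Begin with the structures as drawn. In `C1CC1[C:7]#[N+:8][O-:4]` the carbon C7 carries a cyclopropyl ring and is triply bonded to N8, which bears a formal positive charge and holds the negatively charged O4. In `CO/[CH:3]=[CH:2]/C=O` the carbon C3 carries a methoxy group, and its neighbour C2 carries the aldehyde group. The product is `CO[C@H:3]1[C:7](C2CC2)=[N:8][O:4][C@@H:2]1C=O`. C7-C3 forms and O4-C2 forms, so a ring closes. C7-N8 drops to a double bond and C3-C2 drops to a single bond. The reacting atoms form a ring of five atoms at the transition state, and the path treated is the one with the aldehyde carbonyl group s-cis to the reacting C3-C2 double bond.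

The forecaster reasoned that additions of this dipole are intrinsically facile. It reasoned that the donor and acceptor groups on the alkene would narrow the frontier orbital gap somewhat on one side. The forecaster argued that the conjugation of the enal stabilises the reactant and would have to be partly given up on the way to the saddle point. The cyclopropyl group was expected to do little. For the reaction energy, the forecaster reasoned that two pi bonds would be traded for two sigma bonds with a strong release of energy. It thought that the lost conjugation and the weak nitrogen-oxygen bond of the ring would temper that release.

A convention comes before any energy: unless something else is named, an energy here is an electronic energy at ωB97M-V/def2-TZVP on geometries from B3LYP-D3(BJ)/def2-SVP in the gas phase, and a barrier is counted from the separated molecules. For this saddle point the calculation finds a barrier in electronic energy above the separated molecules at ωB97M-V/def2-TZVP//B3LYP-D3(BJ)/def2-SVP in the gas phase that comes to 16.0 kcal/mol. On the height of the climb, the blind forecast of 13.0 kcal/mol for the barrier in electronic energy above the separated molecules at ωB97M-V/def2-TZVP//B3LYP-D3(BJ)/def2-SVP in the gas phase came out 3.0 kcal/mol too low. The two sides of the equation are separated by a reaction energy of -38.1 kcal/mol in electronic energy between the separate, relaxed molecules of the two sides at ωB97M-V/def2-TZVP//B3LYP-D3(BJ)/def2-SVP in the gas phase. The blind forecast of -42.0 kcal/mol for the reaction energy in electronic energy between the separate, relaxed molecules of the two sides at ωB97M-V/def2-TZVP//B3LYP-D3(BJ)/def2-SVP in the gas phase came out 3.9 kcal/mol too low.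

Now the level of theory is varied on fixed geometries: with the saddle point and the minima on both sides kept as optimised at B3LYP-D3(BJ)/def2-SVP, the barrier in electronic energy above the separated molecules in the gas phase comes to 10.5 kcal/mol at B3LYP-D3(BJ)/def2-SVP, 15.1 kcal/mol at B3LYP-D3(BJ)/def2-TZVP, 19.6 kcal/mol at M06-2X/def2-TZVP, 10.3 kcal/mol at PBE0-D3(BJ)/def2-SVP and 16.0 kcal/mol at ωB97M-V/def2-TZVP. Each can be set against the level of the geometry itself. With a wider basis set alone, in electronic energy in the gas phase, the change from B3LYP-D3(BJ)/def2-SVP to B3LYP-D3(BJ)/def2-TZVP//B3LYP-D3(BJ)/def2-SVP raises the barrier, counted from the separated molecules, by 4.6 kcal/mol. For another functional, in electronic energy in the gas phase, the change from B3LYP-D3(BJ)/def2-SVP to M06-2X/def2-TZVP//B3LYP-D3(BJ)/def2-SVP raises the barrier, counted from the separated molecules, by 9.1 kcal/mol. For a third, in electronic energy in the gas phase, the change from B3LYP-D3(BJ)/def2-SVP to PBE0-D3(BJ)/def2-SVP//B3LYP-D3(BJ)/def2-SVP moves the barrier, counted from the separated molecules, by 0.2 kcal/mol, which counts as about the same.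

The medium comes last, with two solvents and two continuum models for each. For toluene, going from the gas phase to a conductor-like polarizable continuum model of toluene at B3LYP-D3(BJ)/def2-SVP, in electronic energy, raises the barrier, counted from the separated molecules, by 2.3 kcal/mol. In the other model of the same solvent, going from the gas phase to the SMD (solvation model based on density) continuum model of toluene at B3LYP-D3(BJ)/def2-SVP, in electronic energy, raises the barrier, counted from the separated molecules, by 3.0 kcal/mol. For acetonitrile, going from the gas phase to a conductor-like polarizable continuum model of acetonitrile at B3LYP-D3(BJ)/def2-SVP, in electronic energy, raises the barrier, counted from the separated molecules, by 4.4 kcal/mol. Finally, going from the gas phase to the SMD (solvation model based on density) continuum model of acetonitrile at B3LYP-D3(BJ)/def2-SVP, in electronic energy, raises the barrier, counted from the separated molecules, by 4.1 kcal/mol.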